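On the board we have `C/[N:5]=[C:2](\C)[O:3][c:7]1ccc(C2CC2)cc1>>C[N:5]([C:2](C)=[O:3])[c:7]1ccc(C2CC2)cc1`, and we begin with what sits around the reacting atoms. N5 carries a methyl group and a double bond to C2. C2 carries a second methyl group and O3. O3 is bonded to C7, a carbon of the benzene ring, and the cyclopropyl group stands para to C7. On the right-hand side, C7 is attached to N5, which keeps its methyl group, and C2 keeps its methyl group and now belongs to an amide carbonyl with O3.

Reading across the arrow, the C7-N5 bond forms and the C7-O3 bond breaks. O3-C2 rises to a double bond, and C2-N5 drops to a single bond. The cyclopropyl group and both methyl groups stay as drawn.

The step drawn here, read from left to right, is a Chapman rearrangement.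

So how high is the saddle point between these two structures? And when one of us says "the barrier", which kind of energy is meant, and counted from where?

We fix our terms now: what follows is electronic energy at ωB97M-V/def2-TZVP on geometries from B3LYP-D3(BJ)/def2-SVP in the gas phase wherever nothing else is named, with each barrier counted from the reactant at its lowest located minimum. On that footing the step has a barrier in electronic energy above the reactant at its lowest located minimum at ωB97M-V/def2-TZVP//B3LYP-D3(BJ)/def2-SVP in the gas phase that comes to 42.2 kcal/mol.

Let us walk from this bare electronic figure through the other kinds of energy. Zero-point energy is the next entry, and the calculation has a barrier in electronic energy with zero-point energy above the reactant at its lowest located minimum at ωB97M-V/def2-TZVP//B3LYP-D3(BJ)/def2-SVP in the gas phase that comes to 40.6 kcal/mol. Then comes enthalpy, with a barrier in enthalpy above the reactant at its lowest located minimum at ωB97M-V/def2-TZVP//B3LYP-D3(BJ)/def2-SVP in the gas phase that comes to 40.5 kcal/mol. For free energy we write down a barrier in free energy (harmonic, 1 atm) above the reactant at its lowest located minimum at ωB97M-V/def2-TZVP//B3LYP-D3(BJ)/def2-SVP in the gas phase that comes to 41.0 kcal/mol.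

A word on soft vibrations belongs here. The treatment of low modes after Grimme gives each vibration an entropy between that of a harmonic oscillator and that of a free rotor, the closer to the rotor the softer the vibration, and it keeps zero-point energy and enthalpy harmonic. With it we have a barrier in free energy (low modes after Grimme, 1 atm) above the reactant at its lowest located minimum at ωB97M-V/def2-TZVP//B3LYP-D3(BJ)/def2-SVP in the gas phase that comes to 40.7 kcal/mol.

The standard state is the remaining choice. The harmonic treatment then has a barrier in free energy (harmonic, 1 M) above the reactant at its lowest located minimum at ωB97M-V/def2-TZVP//B3LYP-D3(BJ)/def2-SVP in the gas phase that comes to 41.0 kcal/mol. The treatment after Grimme has a barrier in free energy (low modes after Grimme, 1 M) above the reactant at its lowest located minimum at ωB97M-V/def2-TZVP//B3LYP-D3(BJ)/def2-SVP in the gas phase that comes to 40.7 kcal/mol.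

From where do we count? So far our zero has been the reactant at its lowest located minimum. The minimum at the reactant end of the path is a starting point of its own, and from it the calculation has a barrier in electronic energy above the minimum at the reactant end of the path at ωB97M-V/def2-TZVP//B3LYP-D3(BJ)/def2-SVP in the gas phase that comes to 42.2 kcal/mol.

Now, where does the step lead?

The step has a reaction energy in electronic energy between the minima at the two ends of the path at ωB97M-V/def2-TZVP//B3LYP-D3(BJ)/def2-SVP in the gas phase that comes to -17.8 kcal/mol.

It also has a reaction energy in electronic energy between the minima at the two ends of the path at B3LYP-D3(BJ)/def2-SVP in the gas phase that comes to -19.0 kcal/mol.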